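Which bonds have to be made and broken in `COC[C:9]1=[C:5](C)[O:6][C:3](=[O:10])[C:2]1=[O:8]>>COC[C:9]([C:5](C)=[O:6])=[C:2]=[O:8].[C-:3]#[O+:10]`?

Two bonds have to break, O6-C3 and C3-C2, both of them bonds to C3, and none has to be made between atoms not yet joined.

As drawn, from left to right, this step is a loss of carbon monoxide from a furan-2,3-dione to an alpha-oxoketene.

On the left stands one molecule, `COC[C:9]1=[C:5](C)[O:6][C:3](=[O:10])[C:2]1=[O:8]`, a five-membered ring of C9, C5, O6, C3 and C2, with O6 as its one ring oxygen. The C9-C5 bond is drawn double. Two carbonyl groups sit side by side in the ring, with O10 on C3 and O8 on C2. C5 bears a methyl group and C9 a methoxymethyl group.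

On the right stand two molecules. The smaller, `[C-:3]#[O+:10]`, consists of C3 and O10 alone, with a formal negative charge on C3 and a formal positive charge on O10, and C3-O10 rises to a triple bond. The other, `COC[C:9](=[C:2]=[O:8])[C:5](C)=[O:6]`, is an open chain. In it, O6-C5 rises to a double bond, and C5 with its methyl group is now an acetyl group on C9. C9-C5 drops to a single bond. C2-C9 rises to a double bond, and C2 is the central carbon of the ketene unit running from C9 through C2 to O8.

Both reaction energies are taken between the separate, relaxed molecules of the two sides, the reactant side's energy being taken off the product side's; the class is one in which one molecule becomes two; the level is B3LYP-D3(BJ)/def2-SVP in the gas phase, for geometries and harmonic frequencies too; each species counts as an ideal gas at 1 atm, 298.15 K. In electronic energy the reaction energy is 22.4 kcal/mol, in free energy 6.5 kcal/mol: this step's correction comes to -15.9 kcal/mol. The entropy term alone comes to -13.3 kcal/mol: two molecules move and turn freely where one did, and what was vibration is now free motion; the remaining -2.6 kcal/mol of the correction comes from zero-point energy and thermal enthalpy. Leaving the class aside and counting all 8,144 computed steps in which one molecule becomes two, none larger than 24 non-hydrogen atoms, around a median of -15.1 kcal/mol, four in five of the corrections lie from -17.1 kcal/mol to -13.3 kcal/mol; where no class is known, take 15.1 kcal/mol off the electronic reaction energy and keep a margin of 2.0 kcal/mol. The margin is too narrow for some kinds of splitting, though, which take off about 18 kcal/mol. Set apart as this class, 350 counted steps show a median correction of -15.7 kcal/mol, with -16.2 kcal/mol to -14.9 kcal/mol for four in five; this step lies inside that range. On a further step of the class the estimate of the reaction energy in free energy is its electronic reaction energy less 15.7 kcal/mol, give or take 0.8 kcal/mol, that range's farthest reach from its median; neither margin says how accurate a reaction energy is at this level: each measures the spread of the correction. On this step, by the count of molecules alone, 22.4 kcal/mol less 15.1 kcal/mol gives 7.3 kcal/mol, 0.8 kcal/mol from the computed 6.5 kcal/mol: inside the count's margin of 2.0 kcal/mol. Worked with the class's median, 22.4 kcal/mol less 15.7 kcal/mol comes to 6.7 kcal/mol, 0.2 kcal/mol from the computed 6.5 kcal/mol, inside the class's margin of 0.8 kcal/mol; on this step the class's rule is the closer of the two. With the geometries unchanged, a better level, ωB97M-V/def2-TZVP, gives this step an electronic reaction energy of +15.1 kcal/mol.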